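In `COC(=O)[C:4](/[CH:6]=[N:2]/c1ccc(OC)cc1)=[N+:9]=[N-:3]>>COC(=O)[c:4]1[cH:6][n:2](-c2ccc(OC)cc2)[n:3][n:9]1` the ester group sits directly on a reacting atom. C4 carries the methyl ester group and also N9, the inner nitrogen of the diazo unit, whose outer nitrogen is N3. C6 bears one hydrogen, is joined to C4 and is doubly bonded to N2. N2 in turn carries the methoxy-substituted phenyl group. N2 and N3 have no bond between them in the reactant, and N2-N3 is the new bond that closes the ring. The product as drawn holds a five-membered ring with the ester group and the aryl group both still in place.

The step drawn here, read from left to right, is a ring closure of an alpha-diazoimine to a 1,2,3-triazole.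

The saddle point and the minima on both sides of this closure were optimised at B3LYP-D3(BJ)/def2-SVP, and every other level is a single point on those geometries. How high is the barrier at each level? How far does each single point differ from the level of the geometries?

The level is B3LYP-D3(BJ)/def2-SVP in the gas phase and the energies are given in electronic energy, unless something else is named; a barrier is counted from the reactant at its lowest located minimum. For the closure itself the calculation gives a 6.8 kcal/mol barrier in electronic energy above the reactant at its lowest located minimum at B3LYP-D3(BJ)/def2-SVP in the gas phase. The single points begin with a 6.8 kcal/mol barrier in electronic energy above the reactant at its lowest located minimum at B3LYP/6-31G(d)//B3LYP-D3(BJ)/def2-SVP in the gas phase. Next stands a 6.2 kcal/mol barrier in electronic energy above the reactant at its lowest located minimum at B3LYP-D3(BJ)/6-31G(d)//B3LYP-D3(BJ)/def2-SVP in the gas phase. A further single point supplies a 10.2 kcal/mol barrier in electronic energy above the reactant at its lowest located minimum at M06-2X/6-31G(d)//B3LYP-D3(BJ)/def2-SVP in the gas phase. The same saddle point then carries an 11.4 kcal/mol barrier in electronic energy above the reactant at its lowest located minimum at M06-2X/6-311+G(d,p)//B3LYP-D3(BJ)/def2-SVP in the gas phase. The series closes with a 9.3 kcal/mol barrier in electronic energy above the reactant at its lowest located minimum at ωB97X-D/6-311+G(d,p)//B3LYP-D3(BJ)/def2-SVP in the gas phase.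

Now the two ends of the step, the diazoimine and the triazole. The closure carries a -14.5 kcal/mol reaction energy in electronic energy between the separate, relaxed molecules of the two sides at B3LYP-D3(BJ)/def2-SVP in the gas phase. The single points begin with a -15.0 kcal/mol reaction energy in electronic energy between the separate, relaxed molecules of the two sides at B3LYP/6-31G(d)//B3LYP-D3(BJ)/def2-SVP in the gas phase. Next stands a -15.7 kcal/mol reaction energy in electronic energy between the separate, relaxed molecules of the two sides at B3LYP-D3(BJ)/6-31G(d)//B3LYP-D3(BJ)/def2-SVP in the gas phase. A further single point supplies a -19.7 kcal/mol reaction energy in electronic energy between the separate, relaxed molecules of the two sides at M06-2X/6-31G(d)//B3LYP-D3(BJ)/def2-SVP in the gas phase. The same two minima then carry a -16.9 kcal/mol reaction energy in electronic energy between the separate, relaxed molecules of the two sides at M06-2X/6-311+G(d,p)//B3LYP-D3(BJ)/def2-SVP in the gas phase. The series closes with a -18.7 kcal/mol reaction energy in electronic energy between the separate, relaxed molecules of the two sides at ωB97X-D/6-311+G(d,p)//B3LYP-D3(BJ)/def2-SVP in the gas phase.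

What remains is the size of each shift in the barrier, taken in the same order of levels. For the opening single point, set against B3LYP-D3(BJ)/def2-SVP, B3LYP/6-31G(d)//B3LYP-D3(BJ)/def2-SVP moves the barrier, counted from the reactant at its lowest located minimum, by 0.0 kcal/mol, which counts as about the same, both in electronic energy in the gas phase. With the next one, set against B3LYP-D3(BJ)/def2-SVP, B3LYP-D3(BJ)/6-31G(d)//B3LYP-D3(BJ)/def2-SVP moves the barrier, counted from the reactant at its lowest located minimum, by 0.6 kcal/mol, which counts as about the same, both in electronic energy in the gas phase. The third single point gives a different case: set against B3LYP-D3(BJ)/def2-SVP, M06-2X/6-31G(d)//B3LYP-D3(BJ)/def2-SVP raises the barrier, counted from the reactant at its lowest located minimum, by 3.4 kcal/mol, both in electronic energy in the gas phase. For the fourth, set against B3LYP-D3(BJ)/def2-SVP, M06-2X/6-311+G(d,p)//B3LYP-D3(BJ)/def2-SVP raises the barrier, counted from the reactant at its lowest located minimum, by 4.6 kcal/mol, both in electronic energy in the gas phase. For the fifth and final single point, set against B3LYP-D3(BJ)/def2-SVP, ωB97X-D/6-311+G(d,p)//B3LYP-D3(BJ)/def2-SVP raises the barrier, counted from the reactant at its lowest located minimum, by 2.4 kcal/mol, both in electronic energy in the gas phase.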